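On the left of `C/[C:4](=[CH:5]/O)[NH:6][CH2:8][CH2:3]C>>C/[C:4]([C@H:5](O)[CH2:3]C)=[NH+:6]/[CH2-:8]`, a hydroxyl group sits on C5 and a methyl group on C4, and N6, which bears one hydrogen, joins C4 to a propyl chain that runs from C8 through C3. What changes in this step is this: a carbon-carbon bond forms, a carbon-carbon bond breaks, a carbon-nitrogen single bond becomes a double bond and a carbon-carbon double bond becomes a single bond; the class of this step holds steps that start from one molecule, taken from a public data set and computed anew, that share one pattern of such changes with it. Of a structure only the changing bonds, and which of them have an atom in common, decide on membership; 9 non-hydrogen atoms is the largest member's size.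

The reactant, `C[CH2:3][CH2:8][NH:6]/[C:4](C)=[CH:5]\O`, is an open-chain amino enol in which C4 and C5 share the double bond and C5 bears one hydrogen beside its hydroxyl group. C3 bears two hydrogens and a methyl group. C3-C5 forms and C8-C3 breaks, which moves C3 with its methyl group from C8 to C5. C4-C5 drops to a single bond, and N6-C4 rises to a double bond. At the saddle point the reacting atoms C3, C5, C4, N6 and C8 form a ring of five atoms. In the product, `[CH2-:8]/[NH+:6]=[C:4](/C)[C@H:5](O)[CH2:3]C`, C5 has become a stereocentre, drawn with one configuration and bearing an ethyl group through the new bond. N6 now bears a formal positive charge, and C8 is a methylene end with a formal negative charge.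

The geometries come from B3LYP-D3(BJ)/def2-SVP; the barriers, electronic energies in the gas phase, count from the minimum at the reactant end of the path. This step's barrier is 88.6 kcal/mol at M06-2X/def2-TZVP and 89.7 kcal/mol at ωB97M-V/def2-TZVP: it moves by +1.1 kcal/mol. For that change the class's median is +0.4 kcal/mol over 38 steps computed alike; eight of ten lie between -1.2 kcal/mol and +1.5 kcal/mol; this step lies inside that span. The class's median move is small, +0.4 kcal/mol, so it is the allowance that counts; for a next step of this class computed alike, add the class's median to its barrier at M06-2X/def2-TZVP and allow 1.6 kcal/mol either way for the barrier at ωB97M-V/def2-TZVP: in the class itself that held for eight of ten or more of the steps. With nothing added this step's barriers at M06-2X/def2-TZVP and at ωB97M-V/def2-TZVP lie 1.1 kcal/mol apart; adding the median gives 89.0 kcal/mol and leaves 0.7 kcal/mol: within the allowance. This step belongs to the 38 steps counted.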